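Start with the step as drawn: `Br[C:3]#[CH:2].C1CO[BH:7]O1>>Br[C:3](=[CH2:2])[B:7]1OCCO1`. On the left, C3 carries a bromine atom, and C2, at the other end of the triple bond, carries one hydrogen atom. In the second molecule, B7 is a member of a five-membered ring, bonded to two oxygen atoms of that ring, and it bears H7.

Which bonds must change? On the right, B7 stands on C3, the carbon with the bromine, and the former H7 stands on C2. So C3-B7 forms, C2-H7 forms and B7-H7 breaks: two bonds form and one breaks. The bond C3-C2 is drawn triple on the left and double on the right. As drawn, from left to right, this step is a hydroboration of an alkyne by a free monomeric borane, boron and hydrogen adding to one side over four centres.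

On which level do the structures rest? The saddle point and the minima on both sides were optimised at B3LYP-D3(BJ)/def2-SVP in gas phase, and every other level here is a single point on those geometries. That leaves three open questions. How high does the saddle point stand above the two separate molecules? Where does the product lie against them? And how much do these two numbers differ from level to level?

The first two questions belong to the level of the geometry. Unless something else is named, an energy here is an electronic energy at B3LYP-D3(BJ)/def2-SVP in the gas phase and a barrier is counted from the separated molecules. For the climb to the saddle point, the calculation gives a 33.2 kcal/mol barrier at B3LYP-D3(BJ)/def2-SVP in the gas phase, in electronic energy, above the separated molecules. For the whole step from left to right, it finds a -60.3 kcal/mol reaction energy at B3LYP-D3(BJ)/def2-SVP in the gas phase, in electronic energy, between the separate, relaxed molecules of the two sides.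

What happens to these numbers with another basis set? One single point uses B3LYP-D3(BJ)/6-31G(d). The step then has a 35.0 kcal/mol barrier at B3LYP-D3(BJ)/6-31G(d)//B3LYP-D3(BJ)/def2-SVP in the gas phase, in electronic energy, above the separated molecules. Going from B3LYP-D3(BJ)/def2-SVP to B3LYP-D3(BJ)/6-31G(d)//B3LYP-D3(BJ)/def2-SVP, in electronic energy in the gas phase, raises the barrier, counted from the separated molecules, by 1.8 kcal/mol. For the two sides of the reaction, this calculation yields a -62.1 kcal/mol reaction energy at B3LYP-D3(BJ)/6-31G(d)//B3LYP-D3(BJ)/def2-SVP in the gas phase, in electronic energy, between the separate, relaxed molecules of the two sides.

And with a third basis set? The remaining single point uses B3LYP-D3(BJ)/def2-TZVP. Here the step has a 38.1 kcal/mol barrier at B3LYP-D3(BJ)/def2-TZVP//B3LYP-D3(BJ)/def2-SVP in the gas phase, in electronic energy, above the separated molecules. For the two sides of the reaction, the computed value is a -56.5 kcal/mol reaction energy at B3LYP-D3(BJ)/def2-TZVP//B3LYP-D3(BJ)/def2-SVP in the gas phase, in electronic energy, between the separate, relaxed molecules of the two sides. Set against the level of the geometry, going from B3LYP-D3(BJ)/def2-SVP to B3LYP-D3(BJ)/def2-TZVP//B3LYP-D3(BJ)/def2-SVP, in electronic energy in the gas phase, raises the barrier, counted from the separated molecules, by 4.9 kcal/mol.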